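In `C[C:3]1=[CH:4]C[CH:5]=[CH:1]1.N#C[C:6]#[CH:7]>>C[C:3]1=[CH:1][C@H:5]2C[C@@H:4]1[CH:7]=[C:6]2C#N`, the bonds that have to be made are C4-C7 and C5-C6, and four existing bonds change their order, C3-C1, C4-C3, C1-C5 and C7-C6, while none breaks. As drawn, from left to right, this step is a Diels-Alder reaction with an alkyne as the dienophile. The diene is `C[C:3]1=[CH:4]C[CH:5]=[CH:1]1`, a five-membered carbon ring made up of C3, C4, C5, C1 and one methylene carbon, which links C4 and C5. C4-C3 and C1-C5 are its two double bonds, joined through the single bond C3-C1, so C4 and C5 are the ends of the diene. C3 carries the methyl group, and C1, C4 and C5 carry a hydrogen each. The alkyne is `[CH:7]#[C:6]C#N`, with a triple bond C7-C6; C6 carries the cyano group and C7 a hydrogen. Neither reactant has two like ends: C4 is bonded to the methyl-bearing carbon C3, whereas C5 is bonded to C1. As drawn, C4 bonds to C7, the hydrogen-bearing end of the alkyne, and C5 bonds to C6, the cyano-bearing end. C3-C1 rises to a double bond, C4-C3 and C1-C5 drop to single bonds, and C7-C6 drops from a triple to a double bond. The product `C[C:3]1=[CH:1][C@H:5]2C[C@@H:4]1[CH:7]=[C:6]2C#N` is bicyclic: C4 and C5 are now bridgeheads, each keeping its hydrogen, and three links span them: the methylene carbon, the pair C3 and C1 with the methyl group on C3, and the pair C7 and C6 with the cyano group on C6. Counted from the separated molecules; in this class two molecules meet at the saddle point; all at B3LYP-D3(BJ)/def2-SVP in the gas phase, the geometries and harmonic frequencies too. Added here is the change in zero-point energy, the energy that a molecule's vibrations keep even at absolute zero. A correction of +1.2 kcal/mol leads from 9.5 kcal/mol in electronic energy to 10.7 kcal/mol with zero-point energy. 78 reactions counted for the class: a median correction of +1.0 kcal/mol, four in five between +0.6 kcal/mol and +1.2 kcal/mol. What to try on a further reaction of the class: add 1.0 kcal/mol, allow a margin of 0.4 kcal/mol; at least four cases in five stayed inside that. For this reaction the sum is 10.5 kcal/mol, the computed barrier 10.7 kcal/mol: a gap of 0.2 kcal/mol, inside the margin.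

How often such an estimate holds was counted on some computed cases of the class; for further cases it may hold less often.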